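In `Clc1ccc(/[CH:8]=[CH:4]/[CH2:3][N:2]=[N+:1]=[N-:9])cc1>>Clc1ccc([C@@H:8]([N:9]=[N+:1]=[N-:2])[CH:4]=[CH2:3])cc1`, the left side carries a para-chlorophenyl group on C8 and an azide group on C3, with C4 between them. As drawn, from left to right, this step is a [3,3]-sigmatropic shift of an allylic azide (Winstein rearrangement). The reactant is an open-chain allylic azide: C3 is a methylene carbon bonded to N2, and C8 and C4 share the double bond, drawn trans, with the aryl ring on C8 and C3 on C4. Within the azide chain, N2 is the nitrogen bonded to carbon, N1 the central nitrogen with the formal positive charge, and N9 the terminal nitrogen with the formal negative charge. The product is again an allylic azide, an isomer of the reactant. C8 now bears its hydrogen, the aryl ring, C4 and N9, and it is a stereocentre with a defined configuration as drawn. N9-C8 is the new bond on the product side, and N2-C3 is gone. C4-C8 drops to a single bond, and C3-C4 rises to a double bond, with C3 now the methylene end of a terminal vinyl group. In the azide chain of the product, N9 is bonded to carbon, and N2 is the terminal nitrogen with the formal negative charge. One set of geometries, optimised at B3LYP-D3(BJ)/def2-SVP, serves both levels; each reaction energy is taken between the reactant and the product, each at its lowest located minimum; electronic energies in the gas phase are used throughout. From B3LYP-D3(BJ)/def2-SVP to ωB97M-V/def2-TZVP this step's reaction energy goes from 4.5 kcal/mol to 2.6 kcal/mol, a shift of -1.9 kcal/mol. Over 108 counted steps of this class, the median shift is -1.6 kcal/mol and eight of ten fall between -2.5 kcal/mol and -0.5 kcal/mol; among those counted, this step lies inside that span. On a further step of the class, its reaction energy at B3LYP-D3(BJ)/def2-SVP less 1.6 kcal/mol stands for the one at ωB97M-V/def2-TZVP, allowing 1.1 kcal/mol, as far as that span reaches from the median; what the margin covers is the shift's spread among the counted steps, not the error of either level. This step by the rule: 4.5 kcal/mol less 1.6 kcal/mol comes to 2.9 kcal/mol; the calculation at ωB97M-V/def2-TZVP has 2.6 kcal/mol; 0.3 kcal/mol apart, inside the margin.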